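`C[C:9](C)=[N+:4]=[N-:6].CS/[CH:5]=[CH:3]/C>>CS[C@@H:5]1[N:6]=[N:4][C:9](C)(C)[C@H:3]1C`

`C[C:9](C)=[N+:4]=[N-:6].C/[CH:3]=[CH:5]/C>>C[C:9]1(C)[N:4]=[N:6][C@H:5](C)[C@H:3]1C`

Taken from left to right as drawn, the one reaction is a 1,3-dipolar cycloaddition of a diazo compound to an alkene and so is the other.

The methylthio member and the methyl member have the same diazo compound on the left-hand side, `C[C:9](C)=[N+:4]=[N-:6]`. In it, C9 carries two methyl groups and is double-bonded to N4, and N4 is double-bonded to the terminal N6, with a formal plus on N4 and a formal minus on N6. Its partner in each member is an alkene with a double bond between C3 and C5, and C3 carries a methyl group in both. The right-hand side of each member is one neutral molecule with a ring of five atoms: C9, N4, N6, C5, C3. For both members, two new bonds appear on that side, C9-C3 and N6-C5. C3-C5 drops to a single bond, and C9-N4 drops to a single bond. The formal charges on N4 and N6 are gone. Now the one changed group. In the methylthio member, C5 carries a methylthio group, joined through its sulfur; in the methyl member, C5 carries a methyl group. Either group stands directly on C5, an atom whose bonds change: on the left-hand side C5 is an alkene carbon, on the right-hand side a ring carbon bonded to N6.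

Which member has the lower, that is the more negative, reaction energy is said only for differences above 1.0 kcal/mol; the four reaction energies are electronic energies, computed for the gas phase; right-hand side less left-hand side, taken between the separate, relaxed molecules of the two sides: that is either member's reaction energy; reactants and products keep the structures optimised at B3LYP-D3(BJ)/def2-SVP, at whichever level their energy is computed. At B3LYP/def2-SVP the methylthio member shows a reaction energy of -25.5 kcal/mol, the methyl member one of -26.6 kcal/mol, so that the methyl member lies 1.1 kcal/mol lower. The reaction energies at B3LYP-D3(BJ)/def2-SVP are -34.8 kcal/mol (the methylthio member) and -35.2 kcal/mol (the methyl member): a difference of 0.4 kcal/mol, too close to call. On paper, the methyl member's reaction forwards and the methylthio member's backwards add up to an exchange, whose energy is the methyl member's reaction energy less the methylthio member's. The shifts from B3LYP/def2-SVP to B3LYP-D3(BJ)/def2-SVP are -9.3 kcal/mol (the methylthio member) and -8.6 kcal/mol (the methyl member); that takes the difference from -1.1 kcal/mol to -0.4 kcal/mol: a change of 0.7 kcal/mol. From 150 reactions of this class 132 pairs were formed and counted: a pair's difference changes by a median of 0.5 kcal/mol, against 6.6 kcal/mol for a reaction energy alone, both as sizes; in eight pairs out of ten the change is 1.1 kcal/mol or less; of 91 pairs with a lower member at B3LYP/def2-SVP, that member is still the lower at B3LYP-D3(BJ)/def2-SVP in 80, the other one in none, and the call is too close in 11; this pair was itself counted. For one more pair from the class, the difference at B3LYP/def2-SVP is kept as the estimate at B3LYP-D3(BJ)/def2-SVP, with 1.1 kcal/mol either way covering eight cases out of ten; of the 91 ranked pairs the ranking survives in 80; for a single reaction energy the median shift is 6.6 kcal/mol, two times the difference's 0.5 kcal/mol or more; the accuracy of either level is not what these counts test. This pair's own difference changes by 0.7 kcal/mol between the two settings, within the rule's 1.1 kcal/mol; at B3LYP/def2-SVP the lower reaction energy belongs to the methyl member; at B3LYP-D3(BJ)/def2-SVP the call is too close.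

How often such an estimate holds was counted on some computed cases of the class; for further cases it may hold less often.

With the geometries unchanged, a better level, ωB97M-V/def2-TZVP, gives reaction energies of -42.3 kcal/mol for the methylthio member and -42.9 kcal/mol for the methyl member.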